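How high is the barrier for this step, and what does its transition state look like: `c1c(cccc1)S(=O)(c1c[n:1]c2n(nc(c2Br)C)c1-c1ccccc1)=O.c1cc(F)ccc1[CH2:6][Br:2]>>c1ccc(cc1)S(c1c(-c2ccccc2)n2c([n+:1]([CH2:6]c3ccc(F)cc3)c1)c(c(n2)C)Br)(=O)=O.[Br-:2]`?

Begin with the groups around the reacting atoms. N1 sits in the six-membered ring of the fused heterocycle. On one side it is bonded to a ring carbon that carries a hydrogen, and the next carbon along bears the phenylsulfonyl group. On the other side it is bonded to a fusion carbon, and that carbon's neighbour in the five-membered ring bears a bromine atom. C6 is a methylene carbon bonded to Br2 and to the fluorophenyl ring. The N1-C6 bond forms and the C6-Br2 bond breaks. In the products N1 carries a positive formal charge and Br2 is a bromide anion.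

What happens here is a substitution of halide by the ring nitrogen of a pyridine-type ring.

The forecaster reasoned that N1 should be a poor nucleophile in an electron-deficient ring. It thought the phenylsulfonyl group and the ring bromine should weaken N1 further. The forecaster expected the benzylic carbon to offset part of this. It reasoned that two neutral molecules giving a cation and an anion should pay heavily for that separation of charge. It also reasoned that joining two molecules into one should add a further free-energy cost. The forecaster expected strong stretching of C6-Br2 at the transition state. It reasoned that N1-C6 should be well formed but long there, since a benzylic centre should tolerate long bonds.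

Now to the bonds themselves. In the reactant the calculation returns C6-Br2 at 1.96 Å at the reactant end of the path; in the product it has N1-C6 of length 1.50 Å at the path's end. The optimised saddle point has 1.85 Å for N1-C6 and 2.71 Å for C6-Br2 in the transition structure. The forecast of 2.05 Å for N1-C6 turned out 0.20 Å too long. On the breaking bond, the guess of 2.60 Å for C6-Br2 was 0.11 Å too short.

How far has each bond changed at that saddle point? GFN2-xTB provided both the charges and the Wiberg bond orders. This structure carries an N1-C6 bond order of 0.51 at the saddle point and a C6-Br2 bond order of 0.27.

The remaining question is the height of the barrier.

Behind structures and energies stands the neural network potential OrbMol v2.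

Numbers mean gas-phase free energy (Grimme's treatment of low modes, 298 K, 1 atm), measured from the separated molecules, unless said otherwise.

For this step the computation returns a barrier of 46.2 kcal/mol. The blind forecast of 37.0 kcal/mol for the barrier ended up 9.2 kcal/mol too low. The path started from one initial conformer. The potential approximates ωB97M-V/def2-TZVPD.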